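What did the forecaster have in hand, and what was missing? It had the two drawn molecules, the list of bonds that change, the method and the medium. It had no energy, no distance and no bond order. To fix the names: partner A is `[NH:1]=[C:6]=[C:10](O)[C-:9]=[NH2+:7]`, which bears N1, C6, N7, C9 and C10, and partner B is `[CH4:4]`, which bears C4 and H4. As drawn, partner A carries a formal negative charge on C9 and a formal positive charge on N7, with C10 bearing the hydroxy group and C6 standing between C10 and N1. Partner B offers nothing but its four equal bonds to hydrogen. The whole change is `[CH4:4].O[C:10](=[C:6]=[NH:1])[C-:9]=[NH2+:7]>>[H]/[N:1]=[CH:6]/[C:10](O)=[C:9](/[NH2:7])[CH3:4]`. Reading it off: C4-H4 breaks, C6-H4 forms, C4-C9 forms, and the product is drawn with no formal charges.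

How does one get from that to a barrier? The forecaster reasoned that the negative charge on C9 would be shared with C6 through C10. It pictured C6 as the carbon that would accept the hydrogen, and it expected C9 to accept the methyl carbon. The forecaster thought that H4 and C4 would travel in one cyclic arrangement through C4, H4, C6, C10 and C9. The forecaster judged partner B a poor partner, since its bond to hydrogen should be strong and nonpolar. It reasoned that the hydroxy and amino groups would push density into the framework and should dampen the appetite of C6 for the hydrogen. The forecaster argued that hydrogen transfer and carbon-carbon bonding would assist each other, so that the climb should stay below that of a purely ionic deprotonation. On geometry, the forecaster expected the breaking bond to be stretched but not yet broken. It expected the new bond to hydrogen to be the longer of the two, since a strong release of energy should pull the saddle point toward the reactants. Its committed guess for the position of the saddle point was nevertheless central, with the hydrogen expected roughly midway.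

What has to be known first is where H4 sits at the saddle point. Starting from a C4-H4 distance of 1.10 Å at the reactant end of the path, the optimised structure has a C4-H4 distance of 1.39 Å at the transition state. On that distance, the forecast of 1.33 Å for C4-H4 came out 0.06 Å too short, which counts as a hit. The other side of the hydrogen is answered by a C6-H4 distance of 1.30 Å. The forecast of 1.42 Å for C6-H4 came out 0.12 Å too long, which counts as a hit. Even so, the guess that the new bond to hydrogen would be the longer of the two did not hold: C6-H4 is shorter than C4-H4. The methyl carbon remains to be placed, and the saddle point shows a C4-C9 distance of 2.52 Å.

Distances alone do not say how much bonding is present, and a definition is needed here: by bond order is meant the Wiberg bond order in the IAO basis, by charge the IAO charge, at B3LYP-D3(BJ)/def2-SVP. For the hydrogen, C4-H4 has covered 55% of the way to its product bond order at the transition state, and C6-H4 has covered 53% of the way to its product bond order. For the carbon-carbon contact, C4-C9 has covered 24% of the way to its product bond order. Averaged, the three forming and breaking bonds have made 44% of their change in bond order on average. As to where the saddle point lies along the way, the blind forecast that the transition state would be central holds: the saddle point is central.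

How high is the climb? A convention comes before any energy: what follows is electronic energy at ωB97M-V/def2-TZVP on geometries from B3LYP-D3(BJ)/def2-SVP in the gas phase wherever nothing else is named, with each barrier counted from the complex of the two partners. The far end of the path is fixed by a -65.1 kcal/mol reaction energy in electronic energy between the minima at the two ends of the path at ωB97M-V/def2-TZVP//B3LYP-D3(BJ)/def2-SVP in the gas phase. Does the height depend on the functional? The geometry method itself yields a 42.6 kcal/mol barrier in electronic energy above the complex of the two partners at B3LYP-D3(BJ)/def2-SVP in the gas phase. A second functional returns a 52.6 kcal/mol barrier in electronic energy above the complex of the two partners at M06-2X/def2-TZVP//B3LYP-D3(BJ)/def2-SVP in the gas phase. The reference value is a 53.4 kcal/mol barrier in electronic energy above the complex of the two partners at ωB97M-V/def2-TZVP//B3LYP-D3(BJ)/def2-SVP in the gas phase. Against that number, the blind forecast of 29.0 kcal/mol for the barrier in electronic energy above the complex of the two partners at ωB97M-V/def2-TZVP//B3LYP-D3(BJ)/def2-SVP in the gas phase came out 24.4 kcal/mol too low.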